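The forecaster thought at once of a four-centre addition, and it reasoned that such an arrangement should cost a great deal of energy. The two reactants are the amide `C[C:7](=O)[NH2:5]` and the enol `C[C:6](O)=[C:8](C)C`, and the product is `C[C:7](=O)[C:8](C)(C)[C@:6](C)(O)[NH2:5]`. Read off the drawings, C8-C7 forms, C6-N5 forms and C7-N5 breaks, while C6-C8 drops to a single bond. The four reacting atoms C7, N5, C6 and C8 make up a ring of four atoms at the transition state.

The forecaster argued that giving up the special stability of the amide carbon-nitrogen bond should add to the cost. It reasoned that C8 would become quaternary and that C6 would become fully substituted as well, and it expected both to push the barrier up. On the other side, the forecaster pictured C8 as the nucleophilic end of the enol, and it thought that the hydroxyl oxygen could support positive charge on C6. The forecaster reasoned that C8 would attack the carbonyl carbon while the amino group would leave towards C6, and it expected this polar character to take something off the barrier. It expected attraction between the two partners to help a little too. From these points the forecaster concluded that the barrier would be very high.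

On geometry, the forecaster expected the new carbon-carbon bond to be largely made at the transition state, which should leave C7 close to tetrahedral. It expected the amide bond to be strongly stretched there. With one bond thought to be so far made and the other so far broken, the forecaster judged that the transition state would be late.

The RGD1 data set reports no path followed from this saddle point at a DFT level; it assigned the saddle point to this reaction with a trained classifier. The saddle point and the energies are the set's: electronic energies at B3LYP-D3/TZVP in the gas phase, each side as the set optimised it, each molecule on its own. Ours, at B3LYP-D3(BJ)/def2-SVP on the set's geometries, are the bond orders (Wiberg, IAO basis) and the IAO charges.

Geometry comes before energy. The optimised saddle point has a C8-C7 distance of 1.76 Å at the transition state. On this carbon-carbon contact: the forecast of 1.65 Å for C8-C7 was 0.11 Å too short, which counts as a hit. The amide bond is next, and the same structure shows a C7-N5 distance of 1.57 Å. The forecast of 1.95 Å for C7-N5 was 0.38 Å too long. The remaining side of the ring is the contact between nitrogen and the enol carbon, where the structure has a C6-N5 distance of 2.16 Å.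

The bond orders say how far each bond has come. In shares of the whole change, C8-C7 has made 70% of its change in bond order, and C7-N5 has made 33% of its change in bond order. For the new carbon-nitrogen bond, C6-N5 has made 28% of its change in bond order. Over the set, on average the three forming and breaking bonds stand at 44% of their change in bond order. As for the look of the saddle point, the blind forecast that the transition state would be late does not hold: this is a central transition state.

Now the energies. Between reactants and product the calculation finds a -5.0 kcal/mol reaction energy. The way back from the amino alcohol has a reverse barrier of 53.5 kcal/mol above the product. In the forward direction the saddle point stands for a barrier of 48.5 kcal/mol above the separate reactants. On that height, the blind forecast of 60.0 kcal/mol for the barrier was 11.5 kcal/mol too high.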